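`CC(=O)[N-:8][N+:6](C)=[CH2:1].FC(F)(F)[C:2]#[CH:9]`

An acetyl group sits on N8, a methyl group on N6 and a trifluoromethyl group on C2 in `CC(=O)[N-:8][N+:6](C)=[CH2:1].FC(F)(F)[C:2]#[CH:9]>>CC(=O)[N:8]1[N:6](C)[CH2:1][CH:9]=[C:2]1C(F)(F)F`. As drawn, from left to right, this step is a 1,3-dipolar cycloaddition of an azomethine imine to an alkyne.

What does each molecule bring to the step? The azomethine imine is an open chain of three atoms, N8, N6 and C1. N8 bears a formal negative charge, N6 bears a formal positive charge, and C1 is a methylene end, double-bonded to N6. The alkyne has its triple bond between C2 and C9, and C9 is the terminal carbon, with one hydrogen.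

Which bonds change? C1-C9 forms between the methylene end and the terminal alkyne carbon. N8-C2 forms between the nitrogen with the acetyl group and the carbon with the trifluoromethyl group. C1-N6 drops to a single bond, and C9-C2 drops to a double bond.

What is new in the product? It has a five-membered ring with two adjacent nitrogens, both formally neutral.

Both barriers are electronic energies in the gas phase, counted from the separated molecules, on geometries from B3LYP-D3(BJ)/def2-SVP. The barrier of this step: 11.7 kcal/mol at B3LYP/def2-SVP; 4.0 kcal/mol at B3LYP-D3(BJ)/def2-SVP; the move, -7.7 kcal/mol. For that change the class's median is -7.6 kcal/mol over 54 steps computed alike; eight of ten lie between -9.3 kcal/mol and -6.8 kcal/mol; this step lies inside that span. What carries over to a next step computed alike is the barrier at B3LYP/def2-SVP plus the class's median, with an allowance of 1.7 kcal/mol, as an estimate of the barrier at B3LYP-D3(BJ)/def2-SVP: eight of ten or more of the counted steps lay inside. Taken as it is, this step's barrier at B3LYP/def2-SVP misses the one at B3LYP-D3(BJ)/def2-SVP by 7.7 kcal/mol; the sum with the median, 4.1 kcal/mol, is 0.1 kcal/mol off, within the allowance. The 54 steps counted include this step.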